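Groups on the reacting atoms come straight off the drawing: `C/[N+:9]([O-:3])=[CH:6]/C#N.FC(F)(F)[C:2]#[N:1]>>C[N:9]1[O:3][C:2](C(F)(F)F)=[N:1][C@H:6]1C#N`.

As drawn, from left to right, this step is a 1,3-dipolar cycloaddition of a nitrone to a cyano group.

Left-hand molecule: N9 holds a methyl group and the formal positive charge, and it is bonded to O3, which holds the formal negative charge. C6 is double-bonded to N9 and bears one hydrogen and a cyano group. Right-hand molecule: C2 bears a trifluoromethyl group and is triple-bonded to N1, which has no other substituent. The drawing has two cyano groups, and the reacting one is N1-C2, the one on the trifluoromethyl group. Two bonds form: C6-N1, between the nitrone carbon and the cyano nitrogen, and O3-C2, between the nitrone oxygen and the cyano carbon. C6-N9 drops to a single bond. N1-C2 is drawn triple on the left and double on the right. The product drawing carries no formal charges on N9 or O3. It has a five-membered ring in the order N9, O3, C2, N1, C6, and C6 is drawn as a stereocentre with one configuration.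

Nothing was optimised in a solvent model: the gas-phase geometries are kept, and the energy in such a model is computed on them as they are; a barrier is counted from the separated molecules; the level is B3LYP-D3(BJ)/def2-SVP throughout, and the kind of energy is electronic.

This step's barrier is 9.4 kcal/mol in the gas phase and 11.8 kcal/mol in a conductor-like polarizable continuum model of acetonitrile; that makes a shift of +2.4 kcal/mol.

Looking at all 57 counted steps of this class, the barrier shifts by a median of +4.1 kcal/mol, in eight of ten steps by +1.6 kcal/mol to +6.2 kcal/mol; this step belongs to those counted and lies within that span.

For a further step that belongs to this class, the estimate of the barrier in the conductor-like model of acetonitrile is the value in the gas phase plus 4.1 kcal/mol; the margin that goes with the estimate is 2.5 kcal/mol, the span's greatest distance from the median; the margin speaks of the shift alone and leaves open whether the continuum model is right; with 2.5 kcal/mol of margin on 4.1 kcal/mol, eight cases of ten share the sign of the shift, while its size runs from +1.6 kcal/mol to +6.2 kcal/mol: which way is settled, how far is not.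

On the present step 9.4 kcal/mol plus 4.1 kcal/mol comes out at 13.5 kcal/mol; the calculation in the conductor-like model of acetonitrile gives 11.8 kcal/mol; the two lie 1.7 kcal/mol apart, inside the margin; with nothing added the gap would be 2.4 kcal/mol.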